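The ring of five atoms at the saddle point is where we begin, and the reaction on the board is `CC[S@:5](=O)[O:8][CH2:7][C:6]#[C:2]c1c(F)c(F)c(F)c(F)c1F>>CC[S@:5](=O)(=[O:8])[C:2](c1c(F)c(F)c(F)c(F)c1F)=[C:6]=[CH2:7]`. As drawn, from left to right, this step is a [2,3] rearrangement of a propargyl sulfinate to an allenyl sulfone. Read round the ring at the saddle point, the reacting atoms are S5, O8, C7, C6 and C2.

Let us go through the drawing slowly. In the reactant, S5 carries the ethyl group, a doubly bonded oxygen and O8. O8 is bonded to the methylene carbon C7, C7 to C6, and C6 to C2 by a triple bond, with the pentafluorophenyl group on C2. In the product, S5 is bonded to C2 and carries the ethyl group and two doubly bonded oxygens, while C2, C6 and C7 make up the allene. C2-S5 forms and C7-O8 breaks. O8-S5 rises to a double bond, and so does C6-C7. C2-C6 is a triple bond in the reactant and a double bond in the product as drawn.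

The saddle point and the minima on both sides are optimised at B3LYP-D3(BJ)/def2-SVP, and each other level here is a single point on those structures. How high does the saddle point stand above the reactant? How far does that number differ from level to level? And where does the product end stand? The level is B3LYP-D3(BJ)/def2-SVP in the gas phase and the energies are given in electronic energy, unless something else is named; a barrier is counted from the reactant at its lowest located minimum.

We take the shifts now, and we begin with the two levels that keep the basis set of the geometry's own level. In electronic energy in the gas phase, the change from B3LYP-D3(BJ)/def2-SVP to B3LYP/def2-SVP//B3LYP-D3(BJ)/def2-SVP raises the barrier, counted from the reactant at its lowest located minimum, by 3.5 kcal/mol. Next on the board, in electronic energy in the gas phase, the change from B3LYP-D3(BJ)/def2-SVP to ωB97X-D/def2-SVP//B3LYP-D3(BJ)/def2-SVP moves the barrier, counted from the reactant at its lowest located minimum, by 0.3 kcal/mol, which counts as about the same.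

Now we turn to the three levels on the other basis set. In electronic energy in the gas phase, the change from B3LYP-D3(BJ)/def2-SVP to B3LYP-D3(BJ)/def2-TZVP//B3LYP-D3(BJ)/def2-SVP lowers the barrier, counted from the reactant at its lowest located minimum, by 7.2 kcal/mol. The second of the three is this: in electronic energy in the gas phase, the change from B3LYP-D3(BJ)/def2-SVP to ωB97X-D/def2-TZVP//B3LYP-D3(BJ)/def2-SVP lowers the barrier, counted from the reactant at its lowest located minimum, by 6.7 kcal/mol. The third line on the board completes the set: in electronic energy in the gas phase, the change from B3LYP-D3(BJ)/def2-SVP to M06-2X/def2-TZVP//B3LYP-D3(BJ)/def2-SVP lowers the barrier, counted from the reactant at its lowest located minimum, by 3.1 kcal/mol.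

What do the barriers themselves come to, in the same order? We write down a barrier of 35.1 kcal/mol in electronic energy above the reactant at its lowest located minimum at B3LYP-D3(BJ)/def2-SVP in the gas phase. Beside it stands a barrier of 38.6 kcal/mol in electronic energy above the reactant at its lowest located minimum at B3LYP/def2-SVP//B3LYP-D3(BJ)/def2-SVP in the gas phase. The next line carries a barrier of 35.4 kcal/mol in electronic energy above the reactant at its lowest located minimum at ωB97X-D/def2-SVP//B3LYP-D3(BJ)/def2-SVP in the gas phase. Then comes a barrier of 27.9 kcal/mol in electronic energy above the reactant at its lowest located minimum at B3LYP-D3(BJ)/def2-TZVP//B3LYP-D3(BJ)/def2-SVP in the gas phase. Under it we note a barrier of 28.4 kcal/mol in electronic energy above the reactant at its lowest located minimum at ωB97X-D/def2-TZVP//B3LYP-D3(BJ)/def2-SVP in the gas phase. The column closes with a barrier of 32.0 kcal/mol in electronic energy above the reactant at its lowest located minimum at M06-2X/def2-TZVP//B3LYP-D3(BJ)/def2-SVP in the gas phase.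

That leaves the two ends of the path, so we draw a fresh column for the allenyl sulfone against the propargyl sulfinate. At the top we put a reaction energy in electronic energy between the separate, relaxed molecules of the two sides at B3LYP-D3(BJ)/def2-SVP in the gas phase that comes to 3.5 kcal/mol. Beside it goes a reaction energy in electronic energy between the separate, relaxed molecules of the two sides at B3LYP/def2-SVP//B3LYP-D3(BJ)/def2-SVP in the gas phase that comes to 7.2 kcal/mol. The next entry is a reaction energy in electronic energy between the separate, relaxed molecules of the two sides at ωB97X-D/def2-SVP//B3LYP-D3(BJ)/def2-SVP in the gas phase that comes to 1.8 kcal/mol. Then we have a reaction energy in electronic energy between the separate, relaxed molecules of the two sides at B3LYP-D3(BJ)/def2-TZVP//B3LYP-D3(BJ)/def2-SVP in the gas phase that comes to -10.8 kcal/mol. Under it stands a reaction energy in electronic energy between the separate, relaxed molecules of the two sides at ωB97X-D/def2-TZVP//B3LYP-D3(BJ)/def2-SVP in the gas phase that comes to -11.8 kcal/mol. The column ends with a reaction energy in electronic energy between the separate, relaxed molecules of the two sides at M06-2X/def2-TZVP//B3LYP-D3(BJ)/def2-SVP in the gas phase that comes to -6.3 kcal/mol.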